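Problem. An amino-substituted diene and formamide exchange fragments: `C=[CH:9][C:1](=C)N.[CH:2](=[O:8])[NH2:3]>>C=[C:1](N)[O:8][C-:2]=[NH2+:3].C=[CH2:9]`. How high is the barrier, and is the transition state early, central or late? The RGD1 data set reports no path followed from this saddle point at a DFT level; it assigned the saddle point to this reaction with a trained classifier. The saddle point and the energies are the set's: electronic energies at B3LYP-D3/TZVP in the gas phase, each side as the set optimised it, each molecule on its own. Ours, at B3LYP-D3(BJ)/def2-SVP on the set's geometries, are the bond orders (Wiberg, IAO basis) and the IAO charges.

Solution. Read the drawn structures. In the reactants C1 carries the vinyl carbon C9, and C2 of formamide carries H2. In the products C1 is bonded to O8, and C9 holds the former H2 as part of ethylene. Two bonds form, C9-H2 and C1-O8. Two bonds break, C2-H2 and C1-C9. What remains of formamide is drawn with a formal negative charge on C2 and a positive one on N3. The reacting atoms C1, C9, H2, C2 and O8 close a ring of five atoms at the saddle point.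

The forecaster reasoned that two strong bonds are traded for two new ones while a carbene-like carbon is created, so that the products should gain little over the reactants. It reasoned that a hydrogen transfer in so small a ring would have poor alignment, and it expected a barrier above that of ordinary pericyclic steps. The forecaster pictured C1-C9 as stretched but not broken. It expected H2 to sit about evenly between C2 and C9.

For the climb the calculation gives a barrier of 99.4 kcal/mol above the separate reactants. On that height, the blind forecast of 64.0 kcal/mol for the barrier was 35.4 kcal/mol too low. The balance of the two sides is a reaction energy that comes to 54.2 kcal/mol. The way back has a reverse barrier of 45.2 kcal/mol above the separate products.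

Next, the geometry of the ring. The optimised saddle point has 1.17 Å for C9-H2 and 2.12 Å for C1-O8 and 1.69 Å for C2-H2 and 2.07 Å for C1-C9 at the transition state. The forecast of 1.35 Å for C2-H2 was 0.34 Å too short. For the carbon-carbon bond, the forecast of 2.10 Å for C1-C9 was 0.03 Å too long, which counts as a hit.

How far has each bond changed there? By the bond orders, C9-H2 stands at 74% of its change in bond order, and C2-H2 stands at 75% of its change in bond order. For the heavy atoms, C1-C9 stands at 62% of its change in bond order, while C1-O8 stands at 30% of its change in bond order. Over the whole ring, on average the four forming and breaking bonds stand at 60% of their change in bond order, and this is a late transition state.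

The answer: a barrier of 99.4 kcal/mol above the separate reactants at B3LYP-D3/TZVP; a late transition state.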